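This case starts from what a forecaster had before it and what it lacked. It had the two structures, the bonds that change, the level, the medium and the question; it had no energy, no distance and no other number from the calculation. The drawing comes first: `[N-:1]=[N+:5]=[O:3].CCOC(=O)[C:2]1=[CH:9]CCCC1>>CCOC(=O)[C@@:2]12CCCC[C@@H:9]1[N:1]=[N:5][O:3]2`. The step drawn here, read from left to right, is a 1,3-dipolar cycloaddition of nitrous oxide to an alkene. Partner A is `[N-:1]=[N+:5]=[O:3]`, which bears N1, O3 and N5, and partner B is `CCOC(=O)[C:2]1=[CH:9]CCCC1`, which bears C2 and C9.

In partner A the three atoms form a chain, with N5 in the middle, N1 at one end and O3 at the other. In partner B a ring of six carbons holds the double bond C2-C9; C2 carries the ester group and C9 carries one hydrogen. O3 must form a bond to C2 and N1 a bond to C9, and this closes a ring of five atoms, made up of N1, N5, O3, C2 and C9, fused to the six-membered ring. C2-C9 drops to a single bond, and so does O3-N5. In the product the ester group stands on C2, a ring-fusion carbon that also bears O3.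

From these structures alone, the forecaster judged partner A to be a poor, rather inert dipole. The forecaster reasoned that its strong linear frame must bend to reach the product, and that this bending should weigh on the barrier. The forecaster reasoned that the conjugated ester should leave the alkene electron-poor, with C9 as its electrophilic site. The forecaster took N1 for the nucleophilic end, probably mistakenly, since in the usual picture of nitrous oxide that end is the oxygen; on the forecaster's premise N1 should lead the attack at C9, and O3 should trail on its way to C2. The forecaster expected the more substituted C2 to push the oxygen end outward. An N1-C9 distance shorter than the O3-C2 distance would follow from this. The forecaster expected a transition state neither clearly early nor late but central, since the dipole would have to distort considerably and the reaction should release only a modest energy.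

The height of the barrier is the first matter for the calculation. The level is M06-2X/def2-TZVP//B3LYP-D3(BJ)/def2-SVP in the gas phase, the energies are given in electronic energy and a barrier is counted from the separated molecules, unless something else is named. One set of structures, the saddle point and the minima on both sides as optimised at B3LYP-D3(BJ)/def2-SVP, gives a barrier in electronic energy above the separated molecules in the gas phase of 25.3 kcal/mol at B3LYP-D3(BJ)/def2-SVP, 29.7 kcal/mol at B3LYP/6-31G(d), 25.6 kcal/mol at PBE0-D3(BJ)/def2-SVP, 29.6 kcal/mol at ωB97X-D/def2-SVP and 34.2 kcal/mol at M06-2X/def2-TZVP. The blind forecast of 29.0 kcal/mol for the barrier in electronic energy above the separated molecules at M06-2X/def2-TZVP//B3LYP-D3(BJ)/def2-SVP in the gas phase came out 5.2 kcal/mol too low.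

Next comes the geometry of the saddle point, one forming bond at a time. The optimised structure has an N1-C9 distance of 1.92 Å at the transition state. The forecast of 2.10 Å for N1-C9 came out 0.18 Å too long. The second forming bond stands at an O3-C2 distance of 2.12 Å. The forecast of 2.35 Å for O3-C2 came out 0.23 Å too long. The finished ring has an N1-C9 distance of 1.48 Å at the product end of the path and an O3-C2 distance of 1.43 Å.

Distances alone leave open how the bonding is shared out at that point. The bond orders are of Wiberg's kind, in the IAO basis and the charges are IAO charges, at B3LYP-D3(BJ)/def2-SVP. In these terms the saddle point has N1-C9 with a bond order of 0.50 at the transition state and O3-C2 with a bond order of 0.30. Among the bonds already present in the reactants, the computed structure has C2-C9 with a bond order of 1.37, O3-N5 with a bond order of 1.39 and N1-N5 with a bond order of 2.05. On the electronic side, partner B has given up 0.17 e of charge at the transition state. Among the frontier orbitals, the gap from the HOMO of partner A to the LUMO of partner B at B3LYP-D3(BJ)/def2-SVP, 8.4 eV, is larger than the gap from the HOMO of partner B to the LUMO of partner A at B3LYP-D3(BJ)/def2-SVP, 6.4 eV.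

What remains is the progress of the two new bonds along the path. Measured by bond order, N1-C9 has made 51% of its change in bond order at the transition state, and O3-C2 has made 32% of its change in bond order. On average the two forming bonds stand at 42% of their change in bond order, with a synchronicity of 0.77 at the transition state. The path has a single stage, and along the path N1-C9 changes before O3-C2. As for the position of the saddle point on that path, the blind forecast that the transition state would be central holds: this is a central transition state.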